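Start with the ring of five reacting atoms at the saddle point of `C[N-:1][N+:2]#[C:3]C(F)(F)F.CCO[C:9]#[CH:8]>>CCO[c:9]1[c:3](C(F)(F)F)[n:2][n:1](C)[cH:8]1`: N1, N2, C3, C9 and C8. As drawn, from left to right, this step is a 1,3-dipolar cycloaddition of a nitrile imine to an alkyne.

Note to self: take the left partner first. The nitrile imine is `C[N-:1][N+:2]#[C:3]C(F)(F)F`. Read along its chain: a methyl group sits on N1, which carries the formal negative charge; N1 is bonded to N2, which carries the formal positive charge; N2 is joined to C3 by a triple bond; and a trifluoromethyl group sits on C3. N2 bears nothing beyond its two chain neighbours. That makes three reacting atoms in a row, and the two ends of the row, N1 and C3, are the atoms that take on new partners.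

The alkyne is `CCO[C:9]#[CH:8]`. C9 and C8 share the triple bond. C9 carries the ethoxy group through its oxygen. C8 is the terminal carbon and carries one hydrogen. Neither molecule contains a ring as drawn.

Now the pairing, as drawn. Two bonds form. C3-C9 forms between the trifluoromethyl-bearing end of the chain and the ethoxy-bearing alkyne carbon. N1-C8 forms between the methyl-bearing nitrogen and the hydrogen-bearing alkyne carbon. N2 takes part in neither new bond and still bears no substituent. In the same step, and reading the product in a Kekulé drawing, C3-N2 drops to a double bond and C9-C8 drops to a double bond. The formal charges on N1 and N2 are gone.

The product `CCOc1cn(C)nc1C(F)(F)F` has a new five-membered ring, a pyrazole, with the trifluoromethyl and ethoxy groups on adjacent ring carbons and the methyl group on the ring nitrogen beside the ring carbon that bears hydrogen.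

In this class two molecules meet at the saddle point; level, geometries and harmonic frequencies: B3LYP-D3(BJ)/def2-SVP; ideal gases, 298.15 K, 1 atm each; barriers count from the separated molecules. A Gibbs free energy of activation adds to the electronic barrier the changes in zero-point energy, thermal enthalpy and, times minus the temperature, entropy. This reaction's barrier: 5.0 kcal/mol in electronic energy, 17.7 kcal/mol in free energy; the correction is +12.7 kcal/mol. Two molecules become one unit at the saddle point, so free motion turns into vibration: the entropy term alone comes to +12.6 kcal/mol. 108 reactions counted for the class: a median correction of +12.3 kcal/mol, four in five between +11.3 kcal/mol and +13.9 kcal/mol; here it lies inside that range. What to try on a further reaction of the class: add 12.3 kcal/mol, allow a margin of 1.6 kcal/mol; at least four cases in five stayed inside that. 5.0 kcal/mol plus 12.3 kcal/mol makes 17.3 kcal/mol; computed: 17.7 kcal/mol; the gap, 0.4 kcal/mol, lies inside the margin.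

How often such an estimate holds was counted on some computed cases of the class; for further cases it may hold less often.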